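`[Cl:5][C:7][Cl:4].C[C:1]#[CH:3]`

Notes to self on this step. Two chlorines sit on C7, a methyl group sits on C1, and C3 carries one hydrogen: `[Cl:5][C:7][Cl:4].C[C:1]#[CH:3]>>C[C:1]1=[CH:3][C@@:7]1([Cl:5])[Cl:4]`. The step drawn here, read from left to right, is an addition of a singlet carbene to an alkyne (a cyclopropene forms).

The left side has two separate molecules. One is dichlorocarbene, `[Cl:5][C:7][Cl:4]`, whose carbon C7 has two bonds, both to chlorine. The other is propyne, `[CH:3]#[C:1]C`, a terminal alkyne with C1 and C3 joined by the triple bond. The right side has one molecule, the cyclopropene `C[C:1]1=[CH:3][C:7]1([Cl:5])[Cl:4]`, with a three-membered ring of carbons. Two bonds are new on that side: C7-C3 and C7-C1, each from the carbene carbon to an alkyne carbon. No bond is gone from the drawing. C3-C1 is drawn triple on the left and double on the right. On the product side C7 has four bonds, and C1 and C3 each have three neighbours.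

One set of geometries, optimised at B3LYP-D3(BJ)/def2-SVP, serves both levels; all energies are electronic energies in the gas phase; a reaction energy is the difference between the separate, relaxed molecules of the two sides. This step's reaction energy is -71.4 kcal/mol at B3LYP-D3(BJ)/def2-SVP and -66.7 kcal/mol at ωB97M-V/def2-TZVP: the reaction energy shifts by +4.7 kcal/mol. Among the 239 steps counted for this class, the same change of level shifts the reaction energy by +6.1 kcal/mol in the median, by +5.0 kcal/mol to +7.3 kcal/mol in eight of ten; among those counted, this step lies under that span. As to a further step of the class, add 6.1 kcal/mol to the value at B3LYP-D3(BJ)/def2-SVP, and the result estimates its reaction energy at ωB97M-V/def2-TZVP, usually to within 1.2 kcal/mol, that span's farthest reach from its median; the margin is on the shift between the two levels alone, not on how accurate either level is. Worked on this step, -71.4 kcal/mol plus 6.1 kcal/mol makes -65.3 kcal/mol, where ωB97M-V/def2-TZVP gives -66.7 kcal/mol, 1.4 kcal/mol away, outside the margin.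

How often such an estimate holds was counted on some computed cases of the class; for further cases it may hold less often.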